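`C/[CH:7]=[CH:9]/[CH:3]=[CH2:4].NC(=O)[CH:8]=[CH2:5]`

What happens to the barrier of this cycloaddition when the methyl group on C7 is swapped for a trifluoromethyl group?

Let us begin with the drawings. The methyl diene `C=C/C=C/C` and the trifluoromethyl diene `C=C/C=C/C(F)(F)F` each meet the same partner, `[CH2:5]=[CH:8]C(N)=O`, which carries its amide group on C8. For the methyl member, the whole labelled change is `C/[CH:7]=[CH:9]/[CH:3]=[CH2:4].NC(=O)[CH:8]=[CH2:5]>>C[C@@H:7]1[CH:9]=[CH:3][CH2:4][CH2:5][C@@H:8]1C(N)=O`. C7-C8 forms, C4-C5 forms, and a ring of six carbons closes. C3-C9 rises to a double bond, while C4-C3, C9-C7 and C5-C8 each drop to a single bond. The one group that differs sits directly on C7, an atom that gains a bond, and the amide group sits on C8, the atom that C7 bonds to.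

The forecaster reasoned that a methyl group would push up the filled frontier orbital of the diene and improve its match with the empty orbital of the partner. The forecaster reasoned that a trifluoromethyl group would pull electrons away, lower that filled orbital and widen the gap between the two orbitals. The forecaster thought that the trifluoromethyl group would also need more room beside the amide group on C8 while C7-C8 was forming. The forecaster concluded that the methyl member would have the lower barrier, and it guessed a size for the gap between the two members.

One convention comes first: barriers are counted from the separated molecules; unless something else is named they are given in electronic energy, in the gas phase, at ωB97M-V/def2-TZVP//B3LYP-D3(BJ)/def2-SVP. The blind forecast that the methyl member would have the lower barrier does not hold: the barrier in electronic energy above the separated molecules at ωB97M-V/def2-TZVP//B3LYP-D3(BJ)/def2-SVP in the gas phase for the trifluoromethyl member, 15.7 kcal/mol, is lower than that for the methyl member, 17.4 kcal/mol. On the size of the gap, the blind forecast of 3.0 kcal/mol for the gap by which the methyl member would lie below the other, both barriers taken in electronic energy above the separated molecules at ωB97M-V/def2-TZVP//B3LYP-D3(BJ)/def2-SVP in the gas phase, came out 4.7 kcal/mol too large. Put as one difference between the two members, the barrier in electronic energy above the separated molecules at ωB97M-V/def2-TZVP//B3LYP-D3(BJ)/def2-SVP in the gas phase of the methyl member lies 1.7 kcal/mol above that of the trifluoromethyl member.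

Now let us look inside each member's transition state, with a word on the terms: bond orders are Wiberg bond orders in the IAO basis and charges are IAO charges, at B3LYP-D3(BJ)/def2-SVP. The transition state is early in both members. The next place to look is the atom that carries the group. At C7, the charge on C7 at the transition state of the trifluoromethyl member, -0.20 e, is more negative than that at the transition state of the methyl member, -0.09 e. At C8, the other end of C7-C8, the charge on C8 at the transition state of the trifluoromethyl member, -0.18 e, is more positive than that at the transition state of the methyl member, -0.21 e.

Then comes C4-C5, the bond at the unsubstituted end of the diene. For that end and for the progress of both forming bonds, the two members are about the same in the mean share of their change in bond order that the two forming bonds have made, the charge on C4, the charge on C5 and the synchronicity, all at the transition state.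

Where does the step end? The reaction energy in electronic energy between the separate, relaxed molecules of the two sides at ωB97M-V/def2-TZVP//B3LYP-D3(BJ)/def2-SVP in the gas phase for the trifluoromethyl member, -45.7 kcal/mol, is lower than that for the methyl member, -44.5 kcal/mol.

A second pair of barriers remains to set beside the first: the barrier in electronic energy above the separated molecules at B3LYP-D3(BJ)/def2-SVP in the gas phase for the trifluoromethyl member, 7.4 kcal/mol, is lower than that for the methyl member, 10.5 kcal/mol.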